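In `CS[C:2](=[S:6])[O:5][c:1]1ccccc1C(C)=O` the ring carbon C1 carries O5, O5 is bound to C2, and C2 bears the doubly bound sulfur S6 and a methylthio group. On the ring carbon next to C1 stands an acetyl group. The partner `CS[C:2](=[S:6])[O:5][c:1]1ccccc1-c1ccc(Br)cc1` has the same reacting atoms, and its neighbouring ring carbon bears a 4-bromophenyl group in place of the acetyl group. The reaction as drawn for the acetyl member is `CS[C:2](=[S:6])[O:5][c:1]1ccccc1C(C)=O>>CS[C:2]([S:6][c:1]1ccccc1C(C)=O)=[O:5]`, and the 4-bromophenyl member undergoes the same change. C1-S6 forms and C1-O5 breaks, O5-C2 rises to a double bond and C2-S6 drops to a single bond. The aryl ring thus passes from oxygen to sulfur. The varied group stands one atom away from C1, the carbon that exchanges O5 for S6.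

What does the exchange of one group for the other do to the barrier? How far has each bond come at each transition state, what charge do O5 and S6 carry there, and where does the step end?

For the energies, unless the sentence names something else, read every energy as electronic energy at ωB97M-V/def2-TZVP on geometries from B3LYP-D3(BJ)/def2-SVP in the gas phase and every barrier as measured from the reactant at its lowest located minimum. In the calculation, going from the 4-bromophenyl member to the acetyl member lowers the barrier in electronic energy above the reactant at its lowest located minimum at ωB97M-V/def2-TZVP//B3LYP-D3(BJ)/def2-SVP in the gas phase by 3.1 kcal/mol, from 42.5 kcal/mol to 39.4 kcal/mol. With the method of the geometries alone, the barrier in electronic energy above the reactant at its lowest located minimum at B3LYP-D3(BJ)/def2-SVP in the gas phase for the acetyl member, 38.7 kcal/mol, is lower than that for the 4-bromophenyl member, 40.8 kcal/mol.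

Attention now moves to the two transition states. For the quantities used there, by bond order is meant the Wiberg bond order in the IAO basis, by charge the IAO charge, at B3LYP-D3(BJ)/def2-SVP. On the position along the path, the transition state is central in both members. The varied group stands beside C1, and the new bond at that carbon comes up for inspection. How far has C1-S6 travelled in each member? For the new bond, C1-S6 has made 56% of its change in bond order at the transition state of the acetyl member, while C1-S6 has made 51% of its change in bond order at the transition state of the 4-bromophenyl member. What of the bond that breaks at C1, and of the charge on C1 itself? The two members are about the same in the share of its change in bond order that C1-O5 has made and the charge on C1, all at the transition state.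

The path ends at the product, where the carbonyl group stands at C2 and the aryl ring on S6. Set side by side, the reaction energy in electronic energy between the reactant and the product, each at its lowest located minimum at ωB97M-V/def2-TZVP//B3LYP-D3(BJ)/def2-SVP in the gas phase for the 4-bromophenyl member, -13.8 kcal/mol, is lower than that for the acetyl member, -11.9 kcal/mol.

Two heteroatoms remain, the atom leaving C1 and the atom arriving there. For the departing oxygen, the charge on O5 at the transition state of the acetyl member, -0.35 e, is more positive than that at the transition state of the 4-bromophenyl member, -0.38 e. For the arriving sulfur, the charge on S6 at the transition state of the 4-bromophenyl member, -0.04 e, is more negative than that at the transition state of the acetyl member, 0.01 e. Which charge on S6 goes with which barrier in this pair?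

In this pair the lower barrier in electronic energy above the reactant at its lowest located minimum at ωB97M-V/def2-TZVP//B3LYP-D3(BJ)/def2-SVP in the gas phase goes with the more positive charge on S6 at the transition state.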